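Here is the step: `[Pd+:6]<-1(<-[P:2](c2ccccc2)(CCC[P:3]1(c1ccccc1)c1ccccc1)c1ccccc1)[CH2:4][CH2:1]c1c2N(C(/C(=N\O)c2ccc1)=O)CCCCCCC(=O)NO>>[PdH+:6]<-1<-2(<-[CH2:4]=[CH:1]2c2c3N(C(=O)/C(=N\O)c3ccc2)CCCCCCC(=O)NO)<-[P:3](CCC[P:2]1(c1ccccc1)c1ccccc1)(c1ccccc1)c1ccccc1`. Start at the far end, at the hydroxamic acid, and walk down the methylene chain to the ring nitrogen of an isatin oxime. On the benzene ring of that unit, go to the carbon beside the one bearing the nitrogen, and from there you step onto C1, which holds H1 and leads through C4 to Pd6. As drawn, the step is a beta-hydride elimination at cationic palladium. Where do the figures in this account come from? Behind the structures and energies stands OrbMol v2, which is a neural network potential. What else sits on the metal? At the start Pd6 carries bis(diphenylphosphino)propane. And H1? The drawing leaves it out, but at the start H1 and C1 are already held by Pd6, an agostic contact. As drawn, Pd6-H1 forms, and C1-H1 breaks; C1 joins Pd6 as part of the bound alkene. What about the charge? The system bears one positive charge, and no counterion was included. At the start C4 stands across Pd6 from P2, at the end the former H1 from P3; forms with the ligands rearranged were left out.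

The forecaster had the drawing, the kind of step, a note on the starting form and no number. It reasoned that the start was already a beta-agostic cation, with C1-H1 stretched and leaning on Pd6, so that little of the cost of bringing that bond to the metal remained, and the electron-poor metal pulled hard on it. All that was left, it judged, was a small rotation carrying H1 onto Pd6 while C1 and C4 became a side-on double bond. The chelating diphosphine, with its moderately wide bite and bulky phenyl groups, kept a square-plane-like frame and stayed on, so no site had to open. H1 was headed opposite P3, which it disliked, as a pair of strong donors would then face each other, and with the alkene opposite P2 and only moderately held by the cation, it placed the end somewhat above the agostic alkyl, mildly uphill. C1 was benzylic, which weakened C1-H1 and let the new alkene conjugate with the ring, though it thought the crowded ortho substituent of the fused ring twisted the aryl group and limited that gain, and it set the hydroxamic acid chain and oxime aside as remote. It therefore looked for a small barrier only slightly above the product energy and a late saddle, with Pd6-H1 almost at its final hydride length and C1-H1 largely broken yet still in contact.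

Now to the calculation. OrbMol v2 was fitted to ωB97M-V/def2-TZVPD, and a small network taught at that level on similar steps corrected its electronic energies. Take the energies first. Barriers start from the first minimum, in gas-phase electronic energy. The path climbs over a barrier of 4.6 kcal/mol. The path started from a single starting conformer. On the barrier the forecaster gave 6.5 kcal/mol, which is 1.9 kcal/mol too high. The second minimum sits 1.1 kcal/mol below the first. For end minus start the forecast was 4.5 kcal/mol, 5.6 kcal/mol too high.

Now follow the hydrogen. At the outset C1-H1 is 1.15 Å, at the top 1.68 Å. For C1-H1 in the transition state the guess stood at 1.50 Å, 0.18 Å too short. At the top Pd6-H1 is 1.59 Å, at the finish 1.56 Å. The guess of 1.61 Å for Pd6-H1 at the saddle point turned out 0.02 Å too long. How does the carbon side go? At the outset Pd6-C1 is 2.39 Å, at the top 2.28 Å. Pd6-C4 reads 2.14 Å at the top, against 2.03 Å at the outset and 2.32 Å at the finish. C4-C1 measures 1.41 Å at the top, against 1.50 Å at the outset and 1.36 Å at the finish. And the phosphorus atoms? Pd6-P3 is 2.23 Å at the outset, 2.32 Å at the top and 2.38 Å at the finish. Pd6-P2 runs from 2.36 Å at the outset to 2.30 Å at the top and to 2.25 Å at the finish. Electronic energies contain no zero-point energy, while a hydrogen moves in this step. The other steps of the cycle were not calculated.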